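Reading `CCOc1cc[c:5]([O:7]/[C:9](C(F)(F)F)=[N:3]/C)cc1>>CCOc1cc[c:5]([N:3](C)[C:9](C(F)(F)F)=[O:7])cc1`, the bonds to be made and broken are plain: C5-N3 forms and C5-O7 breaks. As drawn, from left to right, this step is a Chapman rearrangement.

The starting material is an aryl imidate. Its benzene ring carries two groups para to each other: an ethoxy group on the ring carbon opposite C5, and the oxygen O7 on C5 itself. O7 links the ring to C9 and has no other substituent. C9 has three partners: O7 by a single bond, N3 by a double bond, and the carbon of a trifluoromethyl group. N3 carries a methyl group and, as drawn, no hydrogen. One molecule goes in and one comes out, with the same atoms. The ethoxy group, the methyl group and the trifluoromethyl group take no part in the bond changes, and each stands in the product as it stood in the reactant.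

Two further bonds change in the same step. O7-C9 rises to a double bond, and C9-N3 drops to a single bond.

What is new in the product `CCOc1cc[c:5]([N:3](C)[C:9](=[O:7])C(F)(F)F)cc1` is a tertiary amide: N3 now bears the aryl ring through C5, the methyl group and the carbonyl carbon C9, and O7 is a carbonyl oxygen bonded to C9 alone.

Electronic energies in the gas phase, barriers from the reactant at its lowest located minimum; both levels on geometries from B3LYP-D3(BJ)/def2-SVP. Between M06-2X/def2-TZVP and ωB97M-V/def2-TZVP this step's barrier moves by -4.1 kcal/mol: from 50.2 kcal/mol to 46.1 kcal/mol. In its class, 102 steps computed alike, the same change comes to -3.0 kcal/mol in the median and to between -3.7 kcal/mol and -2.7 kcal/mol in eight of ten: this step lies under the lower end of that span. For a next step of this class computed alike: add the class's median to the barrier at M06-2X/def2-TZVP and allow for 0.7 kcal/mol: so near the sum came to the barrier at ωB97M-V/def2-TZVP in eight of ten or more of these steps. On this step itself 50.2 kcal/mol with the median added gives 47.2 kcal/mol, 1.1 kcal/mol from the 46.1 kcal/mol at ωB97M-V/def2-TZVP: outside that allowance.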